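`C[Si:5](C)(C)[CH2:8][C:9](C(=O)C(F)(F)F)=[O:2]>>C[Si:5](C)(C)[O:2][C:9](C(=O)C(F)(F)F)=[CH2:8]`

`C[Si:5](C)(C)[CH2:8][C:9](C1CC1)=[O:2]>>C[Si:5](C)(C)[O:2][C:9](C1CC1)=[CH2:8]`

As drawn, from left to right, either reaction is a 1,3-shift of a silyl group from carbon to oxygen.

Both reactions share one reacting core: the silicon Si5 of a trimethylsilyl group is bonded to the methylene carbon C8, and C8 is bonded to the carbonyl carbon C9, which carries the oxygen O2. Each reactant is a ketone with a trimethylsilylmethyl group on one side of its carbonyl. In the trifluoroacetyl member and the cyclopropyl member alike, the Si5-O2 bond forms and the Si5-C8 bond breaks. C8-C9 rises to a double bond, and C9-O2 drops to a single bond. The three methyl groups stay on Si5. The one group that is changed is the substituent on C9. In the trifluoroacetyl member it is a trifluoroacetyl group: a further carbonyl group bonded to C9 and capped by a trifluoromethyl group. In the cyclopropyl member it is a cyclopropyl group. This group is a ring of three carbon atoms. Either group sits on C9 itself, next to C8 and O2, and C9 keeps its three neighbours. Each product is a silyl enol ether, with a terminal methylene C8 double-bonded to C9, the trimethylsilyl group on O2, and the changed group still on C9.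

No lower barrier is named where the two lie within 1.0 kcal/mol; the energies at both levels rest on the geometries optimised at B3LYP-D3(BJ)/def2-SVP; for either member a barrier is the height above the reactant at its lowest located minimum; every barrier below is an electronic energy in the gas phase.

The trifluoroacetyl member comes to a barrier of 36.4 kcal/mol at B3LYP/def2-SVP, the cyclopropyl member to one of 33.8 kcal/mol; between the two lies a gap of 2.6 kcal/mol, the cyclopropyl member being the lower.

At B3LYP-D3(BJ)/def2-SVP one finds a barrier of 37.2 kcal/mol for the trifluoroacetyl member and of 34.1 kcal/mol for the cyclopropyl member, a gap of 3.1 kcal/mol with the cyclopropyl member as the lower.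

Set against B3LYP/def2-SVP, B3LYP-D3(BJ)/def2-SVP moves the trifluoroacetyl member's barrier by +0.8 kcal/mol and the cyclopropyl member's by +0.3 kcal/mol; the cyclopropyl member's barrier less the trifluoroacetyl member's makes a gap of -2.6 kcal/mol before the change and of -3.1 kcal/mol after, a move of 0.5 kcal/mol.

With 196 pairs of 185 reactions of this class counted, 0.7 kcal/mol is the median size of a barrier's move and 0.5 kcal/mol that of a gap's; eight of ten gaps move by 1.2 kcal/mol or less; among the 139 pairs with a called gap at B3LYP/def2-SVP the order is the same at B3LYP-D3(BJ)/def2-SVP for 109, the other way round for 2 and too close to call for 28; the count takes in this pair too.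

Turning to a further pair of the class, the gap at B3LYP/def2-SVP carries over to B3LYP-D3(BJ)/def2-SVP as it is, within 1.2 kcal/mol in eight cases of ten; a barrier by itself moves by 0.7 kcal/mol in the median, more than a gap (0.5 kcal/mol) but less than twice as far; what is counted is what the change of level does to a pair's gap, not the error of either level.

The gap of this pair moves by 0.5 kcal/mol, which lies within the 1.2 kcal/mol that covers eight cases of ten; and the order stands: the lower barrier is the cyclopropyl member's at B3LYP/def2-SVP and at B3LYP-D3(BJ)/def2-SVP.

How often such an estimate holds was counted on some computed cases of the class; for further cases it may hold less often.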